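On the left of `C/[N:1]=[N+:6](\C)[N-:8]C(=O)C(F)(F)F.C[C:3]([N+](=O)[O-])=[CH2:5]>>C[N:1]1[N:6](C)[N:8](C(=O)C(F)(F)F)[CH2:5][C@@:3]1(C)[N+](=O)[O-]`, N1 carries a methyl group, N6 next to it carries a methyl group and a formal positive charge, and N8 carries a formal negative charge and a trifluoroacetyl group. In the alkene, C3 bears a methyl group and a nitro group, and C5 is a methylene end. N1-C3 and N8-C5 are the two new bonds. The product holds a five-membered ring of three nitrogens and two carbons.

The step drawn here, read from left to right, is a 1,3-dipolar cycloaddition of an azimine to an alkene.

From the structures one would expect the azimine to be a high-energy dipole with a weak nitrogen-nitrogen pi system. It should therefore react readily with activated alkenes. The nitro group should lower the alkene's empty orbital and strengthen its interaction with the dipole's filled orbital. The forecaster judged the regiochemistry electronically imperfect. The quaternary carbon forming at C3 should add a cost at the transition state. The forecaster expected a barrier somewhat above the lowest for dipoles of this type.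

For the reaction energy, the forecaster reasoned that two sigma bonds would replace the carbon-carbon pi bond and the weak nitrogen-nitrogen pi bond. The lost delocalization of negative charge into the trifluoroacetyl group should temper the energy released. The quaternary centre and three adjacent nitrogen lone pairs should temper it as well. The forecaster expected a strongly downhill net change because it judged the azimine unstable.

Throughout, unless something else is named, an energy here is an electronic energy at ωB97M-V/def2-TZVP on geometries from B3LYP-D3(BJ)/def2-SVP in the gas phase, and a barrier is counted from the separated molecules. The transition state computed for this step is the exo one. The calculation gives a barrier of 9.8 kcal/mol in electronic energy above the separated molecules at ωB97M-V/def2-TZVP//B3LYP-D3(BJ)/def2-SVP in the gas phase. The blind forecast of 14.0 kcal/mol for the barrier in electronic energy above the separated molecules at ωB97M-V/def2-TZVP//B3LYP-D3(BJ)/def2-SVP in the gas phase was 4.2 kcal/mol too high.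

The first correction to the bare energy brings a barrier of 11.4 kcal/mol in electronic energy with zero-point energy above the separated molecules at ωB97M-V/def2-TZVP//B3LYP-D3(BJ)/def2-SVP in the gas phase. Next comes a barrier of 10.8 kcal/mol in enthalpy above the separated molecules at ωB97M-V/def2-TZVP//B3LYP-D3(BJ)/def2-SVP in the gas phase. The step to free energy brings a barrier of 26.3 kcal/mol in free energy (harmonic, 1 atm) above the separated molecules at ωB97M-V/def2-TZVP//B3LYP-D3(BJ)/def2-SVP in the gas phase. A changed treatment of the low modes yields a barrier of 26.0 kcal/mol in free energy (low modes after Grimme, 1 atm) above the separated molecules at ωB97M-V/def2-TZVP//B3LYP-D3(BJ)/def2-SVP in the gas phase.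

The standard state of a free energy for dissolved molecules is a fixed reference concentration, the molar one, in place of a fixed reference pressure. On that footing the saddle point stands at a barrier of 24.4 kcal/mol in free energy (harmonic, 1 M) above the separated molecules at ωB97M-V/def2-TZVP//B3LYP-D3(BJ)/def2-SVP in the gas phase. The low-mode treatment on the same footing yields a barrier of 24.1 kcal/mol in free energy (low modes after Grimme, 1 M) above the separated molecules at ωB97M-V/def2-TZVP//B3LYP-D3(BJ)/def2-SVP in the gas phase.

The count can also start from the complex that the two partners form. Counted from the complex of the two partners the barrier in electronic energy at B3LYP-D3(BJ)/def2-SVP in the gas phase is 14.4 kcal/mol higher than counted from the separated molecules. Keep basis-set superposition in mind: with a double-zeta basis, partners that sit close use each other's basis functions, so the complex and the saddle point both come out a few kcal/mol too low relative to the separated molecules. Two further barriers belong to this zero. The complex lies beneath the saddle point by a barrier of 21.1 kcal/mol in electronic energy above the complex of the two partners at ωB97M-V/def2-TZVP//B3LYP-D3(BJ)/def2-SVP in the gas phase. Its free-energy counterpart is a barrier of 24.9 kcal/mol in free energy (harmonic, 1 atm) above the complex of the two partners at ωB97M-V/def2-TZVP//B3LYP-D3(BJ)/def2-SVP in the gas phase.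

Now to where the step leads. The path shows a reaction energy in electronic energy between the minima at the two ends of the path at ωB97M-V/def2-TZVP//B3LYP-D3(BJ)/def2-SVP in the gas phase that comes to -25.8 kcal/mol. It also shows a reaction energy in electronic energy between the minima at the two ends of the path at B3LYP-D3(BJ)/def2-SVP in the gas phase that comes to -22.6 kcal/mol. The step has a reaction energy in electronic energy between the separate, relaxed molecules of the two sides at ωB97M-V/def2-TZVP//B3LYP-D3(BJ)/def2-SVP in the gas phase that comes to -43.3 kcal/mol. The blind forecast of -28.0 kcal/mol for the reaction energy in electronic energy between the separate, relaxed molecules of the two sides at ωB97M-V/def2-TZVP//B3LYP-D3(BJ)/def2-SVP in the gas phase was 15.3 kcal/mol too high.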